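The bonds to make in `CC(=O)[N-:8][N+:6](C)=[CH2:1].O=C[CH:2]=[CH2:5]>>CC(=O)[N:8]1[N:6](C)[CH2:1][CH2:5][C@H:2]1C=O`: C1-C5 forms and N8-C2 forms, while C1-N6 drops to a single bond and C5-C2 drops to a single bond. The step drawn here, read from left to right, is a 1,3-dipolar cycloaddition of an azomethine imine to an alkene.

Left side, molecule one: `[CH2:1]=[N+:6](C)[N-:8]C(C)=O`, built on the three-atom chain C1, N6, N8. C1 is a methylene end, double-bonded to N6. N6 carries a methyl group and the formal positive charge. N8 carries the formal negative charge and an acetyl group, attached through its carbonyl carbon. Left side, molecule two: `[CH2:5]=[CH:2]C=O`, a three-carbon chain. C5 is a methylene end, double-bonded to C2, and C2 carries one hydrogen and a formyl group.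

Right side: `CC(=O)[N:8]1[C@H:2](C=O)[CH2:5][CH2:1][N:6]1C`, one molecule with a five-membered ring. The ring runs N8, N6, C1, C5, C2 and closes back on N8. Both nitrogens are now neutral, each with three single bonds. C1 and C5 are both methylene groups of the ring. C2 has four different neighbours, namely N8, C5, the formyl carbon and a hydrogen, and the drawing gives it one configuration.

The energies are electronic, in the gas phase; only the level of the energy changes: the geometries are those of B3LYP-D3(BJ)/def2-SVP; each reaction energy is taken between the separate, relaxed molecules of the two sides. This step's reaction energy reads -46.9 kcal/mol at B3LYP-D3(BJ)/def2-SVP and -38.0 kcal/mol at B3LYP-D3(BJ)/def2-TZVP: a shift of +8.9 kcal/mol. Over 238 counted steps of this class, the median shift is +8.8 kcal/mol and eight of ten fall between +8.0 kcal/mol and +10.1 kcal/mol; this step is among those counted and lies inside that span. As to a further step of the class, the reaction energy at B3LYP-D3(BJ)/def2-TZVP is estimated as the one at B3LYP-D3(BJ)/def2-SVP plus 8.8 kcal/mol, with a margin of 1.3 kcal/mol (how far the span above reaches from its median); that margin is on the change of level alone. Applied to this step, the rule turns -46.9 kcal/mol into -38.1 kcal/mol (plus 8.8 kcal/mol), against -38.0 kcal/mol at B3LYP-D3(BJ)/def2-TZVP, 0.1 kcal/mol away, inside the margin.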